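Two structures, `CC[C:7]#[C:8][CH2:5][O:3][S:4]CC(C)(C)C>>CC[C:7](=[C:8]=[CH2:5])[S@@:4](CC(C)(C)C)=[O:3]`, and the forecaster thought of charges: none should appear along the way. As drawn, from left to right, this step is a [2,3]-sigmatropic rearrangement of a propargylic sulfenate to an allenyl sulfoxide.

I read the drawing now and commit to each change. C5-O3 breaks. C7-S4 forms. C7 carries the ethyl group, and S4 carries the neopentyl group. C7-C8 drops to a double bond. C8-C5 rises to a double bond. O3-S4 rises to a double bond. The product is an allene at C7, C8 and C5, with a sulfoxide at S4. At the transition state the reacting atoms C7, C8, C5, O3 and S4 form a ring of five atoms.

Now I follow the forecaster toward an energy. With no charges to create, the barrier should come mainly from bending the alkyne toward sulfur and from the partial loss of the carbon-oxygen bond. The forecaster argued that the sulfoxide should have a much stronger sulfur-oxygen bond than the single bond it replaces. It reasoned that the alkyne would be traded for an allene at small cost. The step should therefore release a lot of energy. A step of that kind should have its transition state displaced toward the reactant side. The carbon-oxygen bond would be only moderately stretched there, and the carbon-sulfur bond would still be long. The forecaster concluded that the transition state would be early. The forecaster guessed a value for the barrier and one for each of the two distances.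

I turn to the calculation. Energies are given in electronic energy at ωB97M-V/def2-TZVP//B3LYP-D3(BJ)/def2-SVP in the gas phase, unless something else is named, and a barrier is counted from the minimum at the reactant end of the path.

I test the surroundings at once. Going from the gas phase to the SMD (solvation model based on density) continuum model of acetonitrile at B3LYP-D3(BJ)/def2-SVP, in electronic energy, moves the barrier, counted from the reactant at its lowest located minimum, by 0.3 kcal/mol, which counts as about the same. The other medium comes next. Going from the gas phase to the SMD (solvation model based on density) continuum model of toluene at B3LYP-D3(BJ)/def2-SVP, in electronic energy, moves the barrier, counted from the reactant at its lowest located minimum, by 0.0 kcal/mol, which counts as about the same.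

Now the climb itself, functional by functional. On the geometries optimised at B3LYP-D3(BJ)/def2-SVP, the saddle point's and those of the minima on both sides, the barrier in electronic energy above the minimum at the reactant end of the path in the gas phase comes to 22.9 kcal/mol at B3LYP-D3(BJ)/def2-SVP, 29.0 kcal/mol at M06-2X/6-311+G(d,p), 18.3 kcal/mol at PBE0-D3(BJ)/def2-TZVP, 24.2 kcal/mol at ωB97X-D/def2-TZVP and 23.9 kcal/mol at ωB97M-V/def2-TZVP. The blind forecast of 17.0 kcal/mol for the barrier in electronic energy above the minimum at the reactant end of the path at ωB97M-V/def2-TZVP//B3LYP-D3(BJ)/def2-SVP in the gas phase was 6.9 kcal/mol too low.

I still need the two ends of the path. The calculation has a reaction energy in electronic energy between the minima at the two ends of the path at ωB97M-V/def2-TZVP//B3LYP-D3(BJ)/def2-SVP in the gas phase that comes to 0.1 kcal/mol. At this level the step is about thermoneutral, so the forecast that it would release a lot of energy does not hold.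

On to the geometry, and I take the breaking bond first. The optimised reactant has C5-O3 at 1.43 Å at the reactant end of the path. The saddle point has C5-O3 at 1.97 Å at the transition state. The forecast of 1.95 Å for C5-O3 was 0.02 Å too short, which counts as a hit.

Now the forming bond. The optimised product has C7-S4 at 1.85 Å at the product end of the path. Back at the saddle point, I find C7-S4 at 2.31 Å at the transition state. The forecast of 2.50 Å for C7-S4 was 0.19 Å too long.

Lengths are done, and I want bond orders and charges. The charges are IAO charges and the bond orders are of Wiberg's kind, in the IAO basis, at B3LYP-D3(BJ)/def2-SVP.

I start with the two bonds drawn as forming and breaking. The saddle point carries a bond order of 0.39 for C7-S4 at the transition state and a bond order of 0.42 for C5-O3. The rest of the ring shows a bond order of 1.47 for C8-C5, a bond order of 1.13 for O3-S4 and a bond order of 2.29 for C7-C8.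

I check the two heteroatoms next. The reactant has -0.50 e on O3 at the reactant end of the path and 0.31 e on S4. The saddle point has -0.68 e on O3 at the transition state and 0.67 e on S4.

One question remains: where on the path does the saddle point stand? I put each bond on its own scale. For the forming bond, C7-S4 stands at 49% of its change in bond order. For the breaking bond, C5-O3 stands at 56% of its change in bond order. I take the mean as well: the two forming and breaking bonds have made 53% of their change in bond order on average. I look along the whole path too, and along the path the bonds change in one stage. The blind forecast that the transition state would be early does not hold: this is a central transition state.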